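Start with me at the reactant end of the path, where you have two molecules and every bond stands as drawn: `CC(=O)[N-:6]/[N+:7](C)=[N:3]/C.CO[CH:4]=[CH2:5]>>CO[C@@H:4]1[N:3](C)[N:7](C)[N:6](C(C)=O)[CH2:5]1`. The step drawn here, read from left to right, is a 1,3-dipolar cycloaddition of an azimine to an alkene.

Take the azimine on the left of the plus sign. You see a chain of three nitrogens. N6 carries the acetyl group and the formal negative charge. N7, in the middle, carries a methyl group and the formal positive charge. N3, at the other end of the chain, carries a methyl group and a double bond to N7. Now the alkene. C4 carries the methoxy group, C5 is the methylene end, and a double bond joins the two.

Next read the right side of the arrow. N3 is bonded to C4, N6 is bonded to C5, and the atoms N3, N7, N6, C5 and C4 make up a ring of five. Two bonds form, then: N3-C4 and N6-C5. N3-N7 drops to a single bond, and C4-C5 drops to a single bond. The formal charges on N6 and N7 are gone from the drawing, N6 keeps its acetyl group, and C4 keeps its methoxy group. The path you are following runs through the endo transition state.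

As you read the energies, keep one convention in mind: unless something else is named, an energy here is an electronic energy at B3LYP-D3(BJ)/def2-SVP in the gas phase and a barrier is counted from the complex of the two partners. The bond orders are of Wiberg's kind, in the IAO basis.

How far apart do N3 and C4 stand, and N6 and C5? In the calculation, once 2% of the stretch of the path in which the bonds change lies behind, the electronic energy at B3LYP-D3(BJ)/def2-SVP in the gas phase has come to 7.3 kcal/mol above the complex of the two partners; N3-C4 measures 2.73 Å (bond order 0.05), N6-C5 measures 2.62 Å (0.06).

Where does the transition state lie? The transition state comes at 55% of the stretch of the path in which the bonds change. Judged by how far the bond changes have come, the transition state is early. Along the path the bonds change in one stage.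

How high is the barrier? The calculation finds a 17.9 kcal/mol barrier at B3LYP-D3(BJ)/def2-SVP in the gas phase, in electronic energy, above the complex of the two partners. Right beside it comes a 23.5 kcal/mol barrier at ωB97M-V/def2-TZVP//B3LYP-D3(BJ)/def2-SVP in the gas phase, in electronic energy, above the complex of the two partners.

And on the other side of the transition state, what do you see at N3-C4 and N6-C5? On the computed path, once 75% of the stretch of the path in which the bonds change lies behind, the electronic energy at B3LYP-D3(BJ)/def2-SVP in the gas phase has come to 9.0 kcal/mol above the complex of the two partners; N3-C4 measures 1.91 Å (bond order 0.66), N6-C5 measures 1.80 Å (0.72).

The point at 75% of that stretch is not the path's end: its energy stands 45.7 kcal/mol above the minimum at the product end of the path. The calculation gives a reaction energy of -36.7 kcal/mol at B3LYP-D3(BJ)/def2-SVP in the gas phase, in electronic energy, between the minima at the two ends of the path.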